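In the dipole `C[C:6]#[N+:1][O-:8]` a methyl group sits on C6, which is joined to N1, and N1 carries the formally negative O8. In the partner `O=C1[CH:5]=[CH:3]C(=O)C(Br)=C1` the reacting atoms C3 and C5 are ring carbons, each bearing one hydrogen and each next to a carbonyl group; the bromine stands on the other carbon-carbon double bond of the ring. The product `C[C:6]1=[N:1][O:8][C@H:5]2C(=O)C=C(Br)C(=O)[C@@H:3]12` demands that C6-C3 forms and O8-C5 forms, while C3-C5 drops to a single bond and C6-N1 drops to a double bond. The reacting atoms form a ring of five atoms at the transition state.

The forecaster reasoned that a pericyclic ring closure of this kind should cost neither very much nor very little. It reasoned that the two carbonyl groups beside the reacting double bond would make it electron-poor and a good match for the dipole. The remote bromine was expected to help by inductive withdrawal, and the methyl group was expected to cost almost nothing. The forecaster thought that the release of energy should be strong because two sigma bonds replace two pi bonds. It reasoned that the partial sacrifice of quinone conjugation would take something away from that release.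

For the energies a convention is needed: what follows is electronic energy at ωB97M-V/def2-TZVP on geometries from B3LYP-D3(BJ)/def2-SVP in the gas phase wherever nothing else is named, with each barrier counted from the separated molecules. For the climb to the saddle point the calculation finds a 7.6 kcal/mol barrier in electronic energy above the separated molecules at ωB97M-V/def2-TZVP//B3LYP-D3(BJ)/def2-SVP in the gas phase. The blind forecast of 12.0 kcal/mol for the barrier in electronic energy above the separated molecules at ωB97M-V/def2-TZVP//B3LYP-D3(BJ)/def2-SVP in the gas phase lies 4.4 kcal/mol over the calculated value. Across the whole step comes a -41.3 kcal/mol reaction energy in electronic energy between the separate, relaxed molecules of the two sides at ωB97M-V/def2-TZVP//B3LYP-D3(BJ)/def2-SVP in the gas phase. On this second quantity, the blind forecast of -35.0 kcal/mol for the reaction energy in electronic energy between the separate, relaxed molecules of the two sides at ωB97M-V/def2-TZVP//B3LYP-D3(BJ)/def2-SVP in the gas phase lies 6.3 kcal/mol over the calculated value.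

The same saddle point carries other numbers when only the method is exchanged: with the saddle point and the minima on both sides kept as optimised at B3LYP-D3(BJ)/def2-SVP, the barrier in electronic energy above the separated molecules in the gas phase comes to 3.0 kcal/mol at B3LYP-D3(BJ)/def2-SVP, 6.2 kcal/mol at B3LYP-D3(BJ)/def2-TZVP, 6.7 kcal/mol at M06-2X/6-31G(d), 5.2 kcal/mol at PBE0-D3(BJ)/def2-TZVP and 7.6 kcal/mol at ωB97M-V/def2-TZVP. Each shift can be stated against the geometry's own method. With the triple-zeta basis and the same functional, set against B3LYP-D3(BJ)/def2-SVP, B3LYP-D3(BJ)/def2-TZVP//B3LYP-D3(BJ)/def2-SVP raises the barrier, counted from the separated molecules, by 3.3 kcal/mol, both in electronic energy in the gas phase. For the Minnesota functional, set against B3LYP-D3(BJ)/def2-SVP, M06-2X/6-31G(d)//B3LYP-D3(BJ)/def2-SVP raises the barrier, counted from the separated molecules, by 3.8 kcal/mol, both in electronic energy in the gas phase. Finally, set against B3LYP-D3(BJ)/def2-SVP, PBE0-D3(BJ)/def2-TZVP//B3LYP-D3(BJ)/def2-SVP raises the barrier, counted from the separated molecules, by 2.3 kcal/mol, both in electronic energy in the gas phase.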